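A: Start from the drawing, `[H]/N=[C:5](\[O:9][CH:7]=O)[CH:8]=[O:6]`. C5 is an imine carbon that carries three things: the nitrogen with its hydrogen, the oxygen O9, and the formyl carbon C8. C8 bears H8 and the oxygen O6. On the other side, O9 is joined to C7, which is a formyl carbon too, with its own hydrogen and its own carbonyl oxygen.

B: And the products?

A: Three fragments: `[C-:8]#[O+:6]`, `[CH2:7]=O` and `N=[C:5]=[O:9]`. C7-H8 forms. C8-H8 breaks, O9-C7 breaks and C5-C8 breaks. H8 has to cross from C8 to C7, and the chain of C8, C5, O9 and C7 with H8 makes a ring of five atoms at the transition state; O6 stays outside it.

B: What would one say from the structures alone?

A: The forecaster reasoned that a small cyclic arrangement with two sigma bonds loosening at once should cost a high barrier. The forecaster thought that the departure of the carbon monoxide unit would be the easy part, so C5-C8 should stretch along with the hydrogen transfer and ahead of O9-C7. It expected O9-C7 to break decisively only once H8 had settled on C7. The forecaster pictured that separate cleavage as giving the path two stages. The saddle point itself was expected near the middle of the bond changes.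

B: Then walk the path. What conventions apply?

A: For the energies, the level is B3LYP-D3(BJ)/def2-SVP in the gas phase and the energies are given in electronic energy, unless something else is named; a barrier is counted from the minimum at the reactant end of the path. For the bonds, bond orders are Wiberg bond orders in the IAO basis and charges are IAO charges.

B: Where do the four bonds stand at the reactant end of the stretch?

A: Look at H8, still on C8 and facing C7: at 1% of the stretch of the path in which the bonds change the electronic energy at B3LYP-D3(BJ)/def2-SVP in the gas phase is 15.3 kcal/mol above the minimum at the reactant end of the path, with C7-H8 at 1.99 Å (bond order 0.04), C8-H8 at 1.12 Å (0.87), O9-C7 at 1.43 Å (0.91), C5-C8 at 1.52 Å (0.94).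

B: Next I would look at the top. Where is it?

A: In the calculation the transition state lies at 51% of the stretch of the path in which the bonds change. On that position, the blind forecast that the transition state would be central holds: judged by how far the bond changes have come, the transition state is central.

B: What do the ring bonds look like there?

A: Watch H8 between its two carbons, and the two breaking heavy-atom bonds: at 51% of the stretch of the path in which the bonds change the electronic energy at B3LYP-D3(BJ)/def2-SVP in the gas phase is 51.9 kcal/mol above the minimum at the reactant end of the path, with C7-H8 at 1.25 Å (bond order 0.60), C8-H8 at 1.51 Å (0.30), O9-C7 at 2.05 Å (0.26), C5-C8 at 1.60 Å (0.79). The guess that O9-C7 would break decisively only once H8 had settled on C7 does not hold: that bond is mostly broken while H8 is still crossing at the transition state.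

B: How high is that, stated as a barrier?

A: The path's own level gives a 51.9 kcal/mol barrier in electronic energy above the minimum at the reactant end of the path at B3LYP-D3(BJ)/def2-SVP in the gas phase. The single point on the same geometry yields a 57.0 kcal/mol barrier in electronic energy above the minimum at the reactant end of the path at ωB97M-V/def2-TZVP//B3LYP-D3(BJ)/def2-SVP in the gas phase. The blind forecast of 45.0 kcal/mol for the barrier in electronic energy above the minimum at the reactant end of the path at B3LYP-D3(BJ)/def2-SVP in the gas phase lies 6.9 kcal/mol under the calculated value.

B: Now the two bonds at the imidoyl unit. Which one goes when?

A: On the oxygen side, O9-C7 reaches half of its change at 35% of the stretch of the path in which the bonds change. On the carbon side, C5-C8 reaches half of its change at 73% of that stretch. The sequence: the blind forecast that C5-C8 would change before O9-C7 along the path does not hold: along the path C5-C8 lags behind O9-C7.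

B: And the hydrogen relative to the carbon-carbon bond?

A: Along the path C8-H8 changes before C5-C8, and along the path C5-C8 lags behind C7-H8.

B: Does the path break into separate parts?

A: As to its shape, the blind forecast that the path would run in two stages does not hold: along the path the bonds change in one stage.

B: Finish at the product end. What is left of the ring?

A: Look at the three fragments with the former H8 now on C7: at 98% of the stretch of the path in which the bonds change the electronic energy at B3LYP-D3(BJ)/def2-SVP in the gas phase is 27.4 kcal/mol above the minimum at the reactant end of the path, with C7-H8 at 1.12 Å (bond order 0.88), C8-H8 at 2.14 Å (0.03), O9-C7 at 2.43 Å (0.03), C5-C8 at 2.22 Å (0.11).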